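`F[C:3]([CH:8]=[CH2:5])=[CH2:4].O=C1C=C(Br)C(=O)[CH:7]=[CH:1]1`

Six atoms carry all the change in this step: C5, C8, C3 and C4 of the diene `[CH2:5]=[CH:8][C:3](=[CH2:4])F`, and C7 and C1 of the bromoquinone `O=C1[CH:1]=[CH:7]C(=O)C(Br)=C1`. At the saddle point these reacting atoms make up a ring of six, and its shape is endo.

Read off the drawn structures, the bookkeeping is plain. C3 bears the fluorine and sits between the methylene end C4 and the inner carbon C8; C5 is the other methylene end. On the quinone, C7 and C1 are the two carbons of the double bond that has only hydrogens on it; the bromine stands on the other double bond of the ring and stays where it is. Two bonds form: C5-C1 is a new bond, and C4-C7 is a new bond as well. C5-C8 drops to a single bond, C3-C4 drops to a single bond, and C1-C7 drops to a single bond. C8-C3 rises to a double bond, so the fluorine ends up on an alkene carbon of the new ring. The product is `O=C1C=C(Br)C(=O)[C@@H:7]2[CH2:4][C:3](F)=[CH:8][CH2:5][C@H:1]12`, with C7 and C1 as the two ring-fusion carbons.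

The saddle point and the minima on both sides were optimised once only. Every other level is a single point on those same structures. A word on conventions before any energy: the level is B3LYP-D3(BJ)/def2-SVP in the gas phase and the energies are given in electronic energy, unless something else is named; a barrier is counted from the separated molecules.

For somebody who wants to quote a barrier for this cycloaddition, the questions are practical ones. What does the number do when the same saddle point is taken to another level? Which way does each change go, and by how much?

The shifts come before the barriers, starting with the geometry's own functional in another basis set: in electronic energy in the gas phase, the change from B3LYP-D3(BJ)/def2-SVP to B3LYP-D3(BJ)/def2-TZVP//B3LYP-D3(BJ)/def2-SVP raises the barrier, counted from the separated molecules, by 3.7 kcal/mol. Next come the two levels of the second functional. With the first of them, in electronic energy in the gas phase, the change from B3LYP-D3(BJ)/def2-SVP to M06-2X/6-31G(d)//B3LYP-D3(BJ)/def2-SVP raises the barrier, counted from the separated molecules, by 2.7 kcal/mol. With the second, in electronic energy in the gas phase, the change from B3LYP-D3(BJ)/def2-SVP to M06-2X/def2-TZVP//B3LYP-D3(BJ)/def2-SVP raises the barrier, counted from the separated molecules, by 6.2 kcal/mol. The remaining level has a third functional, and here in electronic energy in the gas phase, the change from B3LYP-D3(BJ)/def2-SVP to PBE0-D3(BJ)/def2-SVP//B3LYP-D3(BJ)/def2-SVP lowers the barrier, counted from the separated molecules, by 2.0 kcal/mol.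

How high, then, is the barrier itself at each of these levels? In the same order of levels, the barrier in electronic energy above the separated molecules in the gas phase, always with the saddle point and the minima on both sides as optimised at B3LYP-D3(BJ)/def2-SVP, comes to 7.8 kcal/mol at B3LYP-D3(BJ)/def2-SVP, 11.5 kcal/mol at B3LYP-D3(BJ)/def2-TZVP, 10.5 kcal/mol at M06-2X/6-31G(d), 14.0 kcal/mol at M06-2X/def2-TZVP and 5.8 kcal/mol at PBE0-D3(BJ)/def2-SVP.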